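`[Cl:4][C:6][Cl:7].CC[C:1]#[C:9]C(F)F`

C1 of the alkyne `CC[C:1]#[C:9]C(F)F` bears an ethyl group, C9 bears a difluoromethyl group, and a triple bond joins the two. The carbene carbon C6 of `[Cl:4][C:6][Cl:7]` bears the chlorines Cl4 and Cl7 and no other group. The step as drawn is `[Cl:4][C:6][Cl:7].CC[C:1]#[C:9]C(F)F>>CC[C:1]1=[C:9](C(F)F)[C@:6]1([Cl:4])[Cl:7]`. The step drawn here, read from left to right, is an addition of a singlet carbene to an alkyne (a cyclopropene forms). The drawn product holds a three-membered ring. Two bonds form, C6-C1 and C6-C9. C1-C9 is drawn triple on the left and double on the right.

The forecaster reasoned that the singlet carbene would act as an electrophile, with its empty p orbital aimed at the triple bond. It reasoned that the ethyl group on C1 and the difluoromethyl group on C9 would make C1 the more nucleophilic end, which is probably mistaken: in the usual picture these groups make C9 the more nucleophilic end. On the forecaster's premise, attack should begin at C1, and C6-C9 should close afterward during a rotation of the carbene. The forecaster concluded that one concerted event would carry all this, so the path should run in one stage. The forecaster argued that the difluoromethyl group would deactivate the alkyne, so the barrier should stand somewhat above that of a simple alkene. The transition state should lie early, since the forecaster judged the carbene highly reactive and the step exothermic.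

The reaction path now takes over from the structures. Unless something else is named, an energy here is an electronic energy at B3LYP-D3(BJ)/def2-SVP in the gas phase, and a barrier is counted from the complex of the two partners. In what comes next, bond orders are Wiberg bond orders in the IAO basis. For the course of the path as a whole, the blind forecast that the path would run in one stage holds: the path runs in one stage. Where does the transition state lie? The transition state comes at 25% of the stretch of the path in which the bonds change. The blind forecast that the transition state would be early holds: the two forming bonds have made 21% of their change in bond order at the transition state, on average: by that measure (under 40% early, over 60% late) it is early; where it lies on the way, in per cent of the stretch, is another measure. The climb to this saddle point comes out as a 4.7 kcal/mol barrier in electronic energy above the complex of the two partners at ωB97M-V/def2-TZVP//B3LYP-D3(BJ)/def2-SVP in the gas phase. For the same climb the calculation also has a 2.0 kcal/mol barrier in electronic energy above the complex of the two partners at B3LYP-D3(BJ)/def2-SVP in the gas phase. The blind forecast of 10.0 kcal/mol for the barrier in electronic energy above the complex of the two partners at B3LYP-D3(BJ)/def2-SVP in the gas phase came out 8.0 kcal/mol too high.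

Do the two new bonds change together or one after the other? The blind forecast that C6-C1 would change before C6-C9 along the path has the numbers leaning its way: they put C6-C1 ahead, though not by enough on every measure for a firm call. The atom to watch along the rest of the stretch is C6, with its contacts C6-C1 and C6-C9. 49% into the stretch of the path in which the bonds change, the electronic energy at B3LYP-D3(BJ)/def2-SVP in the gas phase stands at 5.5 kcal/mol below the complex of the two partners; C6-C1 is 1.75 Å long (bond order 0.70), C6-C9 is 2.36 Å long (0.53). Then, at the same atom C6, 98% into that stretch the energy stands at -44.6 kcal/mol; C6-C1 is 1.44 Å long (bond order 1.01), C6-C9 is 1.64 Å long (0.88). At 98% of that stretch the path is not yet at its end: the energy there lies 21.4 kcal/mol above the minimum at the product end of the path. The calculation gives a reaction energy of -66.0 kcal/mol in electronic energy between the minima at the two ends of the path at B3LYP-D3(BJ)/def2-SVP in the gas phase.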